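`CO[C:9]([CH-:1][N+:3]#[C:8]C)=[C:7](C)[CH3:4]`

A: C4 is a methyl carbon on C7, and C7 carries another methyl group. C7 is doubly bonded to C9, and C9 bears a methoxy group. From C9 the chain runs on to C1, a carbon with one hydrogen and a formal negative charge, and then to N3, which has a formal positive charge. N3 is triply bonded to C8, and C8 carries a methyl group. The reaction as drawn is `CO[C:9]([CH-:1][N+:3]#[C:8]C)=[C:7](C)[CH3:4]>>CO/[C:9](=[CH:1]/[N:3]=[CH:8]/C)[C:7](C)=[CH2:4]`.

B: Then H4 has to pass from C4, at one end of the chain, to C8, at the other.

A: Yes. H4-C8 forms and H4-C4 breaks. C8 has no hydrogen in the reactant `C[C:8]#[N+:3][CH-:1][C:9](OC)=[C:7](C)[CH3:4]`; in the product `[CH2:4]=[C:7](C)/[C:9](=[CH:1]\[N:3]=[CH:8]\C)OC` it carries H4 beside its methyl group and is doubly bonded to N3.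

B: Name the changes in between.

A: C4-C7 rises to a double bond, C7-C9 drops to a single bond, and C9-C1 rises to a double bond. C4 is now a methylene end, C9 still bears its methoxy group, and the drawing of the product carries no formal charges.

B: Give the step its class.

A: The step drawn here, read from left to right, is a [1,6] shift of hydrogen from a methyl group, cis to the dipole on the far carbon of the vinyl group, to the nitrile carbon of a C-vinyl nitrile ylide, giving a 2-azatriene.

B: On what footing do the numbers stand?

A: Throughout, unless something else is named, barriers are counted from the minimum at the reactant end of the path and given in electronic energy, in the gas phase, at B3LYP-D3(BJ)/def2-SVP. As for the bonds, the bond orders are of Wiberg's kind, in the IAO basis.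

B: Look at H4 between C4 and C8. Where does it stand at the opening of the stretch?

A: 1% into the stretch of the path in which the bonds change, the electronic energy at B3LYP-D3(BJ)/def2-SVP in the gas phase stands at 5.9 kcal/mol above the minimum at the reactant end of the path; H4-C8 is 2.11 Å long (bond order 0.05), H4-C4 is 1.12 Å long (0.90).

B: Stay with H4. Where does the transition state lie?

A: The transition state is reached at 53% of the stretch of the path in which the bonds change.

B: How high is it?

A: The saddle point has a barrier of 11.1 kcal/mol at B3LYP-D3(BJ)/def2-SVP in the gas phase, in electronic energy, above the minimum at the reactant end of the path. Beside it stands a barrier of 15.4 kcal/mol at ωB97M-V/def2-TZVP//B3LYP-D3(BJ)/def2-SVP in the gas phase, in electronic energy, above the minimum at the reactant end of the path.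

B: How far have the bond changes come there?

A: Judged by how far the bond changes have come at the transition state, 39% on average (under 40% early, over 60% late), the transition state is early; the per cent of the stretch says where it lies on the way, which is another measure. The path has a single stage.

B: Now H4-C8 and H4-C4 at the close of the stretch. What lengths and orders do they reach?

A: 99% into the stretch of the path in which the bonds change, the electronic energy at B3LYP-D3(BJ)/def2-SVP in the gas phase stands at 6.3 kcal/mol below the minimum at the reactant end of the path; H4-C8 is 1.10 Å long (bond order 0.87), H4-C4 is 1.99 Å long (0.05). The point at 99% of that stretch is not the path's end: its energy stands 12.4 kcal/mol above the minimum at the product end of the path. The step has a reaction energy of -18.7 kcal/mol at B3LYP-D3(BJ)/def2-SVP in the gas phase, in electronic energy, between the minima at the two ends of the path.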